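Bromo member: `CC(C)[C:1]#[N+:7][O-:5].C[C:6](Br)=[CH2:4]>>CC(C)[C:1]1=[N:7][O:5][C@:6](C)(Br)[CH2:4]1`

Fluoro member: `CC(C)[C:1]#[N+:7][O-:5].C[C:6](F)=[CH2:4]>>CC(C)[C:1]1=[N:7][O:5][C@@:6](C)(F)[CH2:4]1`

Taken from left to right as drawn, the one reaction is a 1,3-dipolar cycloaddition of a nitrile oxide to an alkene and so is the other.

Same in both members: the left-hand side starts from the same nitrile oxide, an isopropyl group on C1, then the chain C1, N7, O5, with a triple bond between C1 and N7, a positive formal charge on N7 and a negative one on O5. Its partner in each case is an alkene with a terminal methylene carbon, C4, double-bonded to C6, and C6 also carries a methyl group. The right-hand side is one molecule, with a five-membered ring made of C1, N7, O5, C6 and C4. Two bonds form, the same two in both members: C1-C4 and O5-C6. C4-C6 drops to a single bond. C1-N7 is a double bond on the right-hand side. The formal charges on N7 and O5 are gone there too. Now the one group that is changed: bromine in the bromo member, fluorine in the fluoro member. On the left-hand side it sits directly on C6, an atom of the C4-C6 double bond. On the right-hand side it is on C6 again, now a ring atom bonded to O5 and C4, so the group stands on an atom whose bonds change.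

The four reaction energies are computed at B3LYP-D3(BJ)/def2-SVP for the gas phase; a difference of 1.0 kcal/mol or less is too close to call; above that, the lower reaction energy is the more negative or less positive one; either member's reaction energy is a difference between the separate, relaxed molecules of the two sides: right-hand side less left-hand side; reactants and products keep the structures optimised at B3LYP-D3(BJ)/def2-SVP, where their harmonic frequencies are computed as well; each free energy is that of ideal gases at 1 atm and 298.15 K; two molecules end as one in both reactions: translation and rotation are given up for vibration, a loss of entropy that the free energy counts and the electronic energy does not.

Taken in electronic energy, the reaction energy is -47.6 kcal/mol in the bromo member's case and -50.4 kcal/mol in the fluoro member's; the fluoro member's reaction energy is the lower of the two, by 2.8 kcal/mol.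

For the reaction energy in free energy the calculation returns -30.0 kcal/mol for the bromo member and -32.9 kcal/mol for the fluoro member; the fluoro member's reaction energy is the lower of the two, by 2.9 kcal/mol.

The fluoro member's reaction energy less the bromo member's equals the energy of an exchange on paper, in which the fluoro member's reaction runs forwards and the bromo member's backwards.

On going from electronic energy to free energy the reaction energy of the bromo member shifts by +17.6 kcal/mol, the one of the fluoro member by +17.5 kcal/mol; with its sign, the difference is -2.8 kcal/mol before and -2.9 kcal/mol after the change, 0.1 kcal/mol apart.

For 865 pairs from 961 reactions of the class, the median sizes are 17.2 kcal/mol for the shift of a reaction energy and 0.5 kcal/mol for the change of a difference; in eight pairs out of ten the change stays at 1.0 kcal/mol or less; for the 624 pairs that can be ranked in electronic energy, the ranking in free energy is the same in 553, reversed in none and too close to call in 71; this pair is part of that count.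

If a further pair from the class is to be judged, carry the difference in electronic energy over unchanged; eight times out of ten the difference in free energy lies within 1.0 kcal/mol of that; of the 624 ranked pairs the ranking survives in 553; for a single reaction energy the median shift is 17.2 kcal/mol, two times the difference's 0.5 kcal/mol or more; the accuracy of the harmonic treatment is not what these counts test.

This pair's own difference changes by 0.1 kcal/mol between the two settings, within the rule's 1.0 kcal/mol; the ranking is the same both times: the fluoro member lies lower in electronic energy and in free energy.

How often such an estimate holds was counted on some computed cases of the class; for further cases it may hold less often.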